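How high is the barrier for this step? The answer starts from the drawing.

`[CuH:4]<-1(<-[CH:1](Cn2c3ccccc3nc(N/N=C/c3ccccc3)c2=O)=[CH2:2]1)<-[C]1N(C)C(C)=C(C)N1C>>[Cu:4](<-[C]1N(C(C)=C(C)N1C)C)[CH2:2][CH2:1]Cn1c2c(cccc2)nc(N/N=C/c2ccccc2)c1=O`

As drawn, the step is an insertion of an alkene into a copper-hydrogen bond that leaves copper on the end carbon. The first task is to read what sits on the metal. Arrows mark ligand atoms that lend electrons to the metal, and neighbouring carbons with arrows are held side-on as one unit. Read that way, the start has the alkene C1-C2 held side-on on Cu4, and the hydrogen H4 sits on the metal as a hydride. At the start Cu4 holds a tetramethyl imidazolylidene carbene. Its carbene carbon lies in a five-membered ring between nitrogens, and every other ring atom bears a methyl group.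

The alkene carries the rest of the molecule on C1: a methylene group joined to a ring nitrogen of a fused system. That system is a benzene ring sharing an edge with a six-membered ring that holds a further nitrogen and a carbonyl group, and it bears a hydrazone side chain ending in a phenyl group. These rings and the side chain stay as drawn on both sides of the step.

Which atoms move? In the drawing C1-H4 forms while Cu4-H4 and Cu4-C1 break, while Cu4 keeps C2. At the finish C2 is a methylene group on Cu4, with the carbene still in place.

Which way round does the alkene add? The direction of addition was fixed by the drawing and not found by the calculation, and the direction that puts Cu4 on C1 is not covered here. Does another part of the molecule take part? No other reactive group of the molecule was tested. Which spin state applies? All three points were calculated as singlets.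

Energies and coordinates were computed with a neural network potential, OrbMol v2; the potential was trained to reproduce ωB97M-V/def2-TZVPD, and geometries and energies carry a correction from a small network, which learned at that level from related steps but from none that leave copper on the end carbon.

Now the shape. At the outset Cu4-H4 is 1.58 Å, at the top 1.64 Å, and Cu4-C1 moves from 2.07 Å at the outset to 2.04 Å at the top. At the top C1-H4 reads 1.59 Å, and C1-C2 is 1.37 Å at the outset and 1.44 Å at the top. No bond lengths are given for the end, as too few were checked.

Now the energies. The zero is the starting form, in gas-phase electronic energy.

The answer to the opening question is a 10.9 kcal/mol barrier.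

One initial conformer underlies the barrier.

The end lies 29.0 kcal/mol below the start. Zero-point energy is not part of the electronic energies, while a hydrogen moves in this step.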